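`C/[CH:8]=[N+:7](/C)[O-:6].CO[C:9](C)=[CH2:3]`

Start with what is drawn. The nitrone carbon C8 carries a methyl group and a hydrogen, its neighbour N7 carries a methyl group and the formal plus charge, and O6 carries the formal minus charge. On the alkene, C9 carries a methoxy group and a methyl group, and C3 is a bare methylene end. The reaction as drawn: `C/[CH:8]=[N+:7](/C)[O-:6].CO[C:9](C)=[CH2:3]>>CO[C@:9]1(C)[O:6][N:7](C)[C@H:8](C)[CH2:3]1`. As drawn, from left to right, this step is a 1,3-dipolar cycloaddition of a nitrone to an alkene. C8-C3 forms and O6-C9 forms, so a ring of five atoms closes, and C9 ends up with two oxygens on it. C8-N7 and C3-C9 each drop to a single bond.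

The forecaster reasoned that the methyl groups around the forming bonds should raise the barrier above the unsubstituted case. The forecaster reasoned that two pi bonds traded for two single bonds should release energy. It expected a strong carbon-oxygen bond to help with that. It expected the weak nitrogen-oxygen bond in the ring and the lost delocalisation of the nitrone to temper the gain.

Time for numbers, and note to self: one saddle point, many barriers. The level is ωB97M-V/def2-TZVP//B3LYP-D3(BJ)/def2-SVP in the gas phase, the energies are given in electronic energy and a barrier is counted from the separated molecules, unless something else is named. The starting value for this saddle point is a 16.5 kcal/mol barrier in electronic energy above the separated molecules at ωB97M-V/def2-TZVP//B3LYP-D3(BJ)/def2-SVP in the gas phase. The blind forecast of 14.0 kcal/mol for the barrier in electronic energy above the separated molecules at ωB97M-V/def2-TZVP//B3LYP-D3(BJ)/def2-SVP in the gas phase turned out 2.5 kcal/mol too low.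

Now walk through the kinds of energy. Zero-point energy comes first, and it brings an 18.1 kcal/mol barrier in electronic energy with zero-point energy above the separated molecules at ωB97M-V/def2-TZVP//B3LYP-D3(BJ)/def2-SVP in the gas phase. On the smaller level, the barrier, counted from the separated molecules, rises by 1.6 kcal/mol when electronic energy with zero-point energy takes the place of electronic energy at B3LYP-D3(BJ)/def2-SVP in the gas phase.

The enthalpy of activation is the enthalpy of the transition state minus the enthalpies of the separated molecules, with zero-point and thermal terms included. That kind of energy gives a 17.3 kcal/mol barrier in enthalpy above the separated molecules at ωB97M-V/def2-TZVP//B3LYP-D3(BJ)/def2-SVP in the gas phase. The barrier, counted from the separated molecules, moves by 0.8 kcal/mol when enthalpy takes the place of electronic energy at B3LYP-D3(BJ)/def2-SVP in the gas phase: the two values count as about the same.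

Free energy is the step that matters for these notes: the harmonic treatment gives a 31.7 kcal/mol barrier in free energy (harmonic, 1 atm) above the separated molecules at ωB97M-V/def2-TZVP//B3LYP-D3(BJ)/def2-SVP in the gas phase. The barrier, counted from the separated molecules, rises by 15.2 kcal/mol when free energy (harmonic, 1 atm) takes the place of electronic energy at B3LYP-D3(BJ)/def2-SVP in the gas phase. Treating the low modes after Grimme gives a 31.7 kcal/mol barrier in free energy (low modes after Grimme, 1 atm) above the separated molecules at ωB97M-V/def2-TZVP//B3LYP-D3(BJ)/def2-SVP in the gas phase. Changing the standard state brings a 29.8 kcal/mol barrier in free energy (harmonic, 1 M) above the separated molecules at ωB97M-V/def2-TZVP//B3LYP-D3(BJ)/def2-SVP in the gas phase. Both changes at once bring a 29.8 kcal/mol barrier in free energy (low modes after Grimme, 1 M) above the separated molecules at ωB97M-V/def2-TZVP//B3LYP-D3(BJ)/def2-SVP in the gas phase.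

Now keep the structures and swap the level. On the geometries optimised at B3LYP-D3(BJ)/def2-SVP, the saddle point's and those of the minima on both sides, the barrier in electronic energy above the separated molecules in the gas phase comes to 10.3 kcal/mol at B3LYP-D3(BJ)/def2-SVP, 10.2 kcal/mol at B3LYP-D3(BJ)/6-31G(d), 10.0 kcal/mol at PBE0-D3(BJ)/def2-SVP and 16.5 kcal/mol at ωB97M-V/def2-TZVP. On the basis-set side, with B3LYP-D3(BJ)/def2-SVP as the reference, B3LYP-D3(BJ)/6-31G(d)//B3LYP-D3(BJ)/def2-SVP moves the barrier, counted from the separated molecules, by no more than 0.1 kcal/mol, in electronic energy in the gas phase: the two values count as about the same. On the functional side, with B3LYP-D3(BJ)/def2-SVP as the reference, PBE0-D3(BJ)/def2-SVP//B3LYP-D3(BJ)/def2-SVP moves the barrier, counted from the separated molecules, by no more than 0.3 kcal/mol, in electronic energy in the gas phase: the two values count as about the same.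

Where does the step lead? The path closes with a -31.9 kcal/mol reaction energy in electronic energy between the minima at the two ends of the path at ωB97M-V/def2-TZVP//B3LYP-D3(BJ)/def2-SVP in the gas phase. The geometry level gives a -24.7 kcal/mol reaction energy in electronic energy between the minima at the two ends of the path at B3LYP-D3(BJ)/def2-SVP in the gas phase. The step also carries a -35.2 kcal/mol reaction energy in electronic energy between the separate, relaxed molecules of the two sides at ωB97M-V/def2-TZVP//B3LYP-D3(BJ)/def2-SVP in the gas phase. The blind forecast of -28.0 kcal/mol for the reaction energy in electronic energy between the separate, relaxed molecules of the two sides at ωB97M-V/def2-TZVP//B3LYP-D3(BJ)/def2-SVP in the gas phase turned out 7.2 kcal/mol too high.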